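`O=[N+]([O-])c1ccc([C:2]2=[CH:1][C@@:9]3(C(F)(F)F)[C:10](=O)[O:11][C@@H:6]2[CH:8]=[CH:3]3)cc1`

The two bridgehead carbons of this bicyclic molecule carry different groups. C9 bears a trifluoromethyl group and the carbonyl carbon C10; C6 bears a hydrogen and the ring oxygen O11; C2, the alkene carbon joined directly to C6, bears a phenyl ring with a nitro group para to the point of attachment. As drawn, the reaction reads `O=[N+]([O-])c1ccc([C:2]2=[CH:1][C@@:9]3(C(F)(F)F)[C:10](=O)[O:11][C@@H:6]2[CH:8]=[CH:3]3)cc1>>O=[C:10]=[O:11].O=[N+]([O-])c1ccc(-[c:2]2[cH:6][cH:8][cH:3][c:9](C(F)(F)F)[cH:1]2)cc1`. As drawn, from left to right, this step is a retro-Diels-Alder loss of carbon dioxide from the bicyclic adduct of a 2-pyrone and an alkyne. The reactant has three six-membered rings that share the bridgeheads C9 and C6. Three bridges link these two atoms: C1 and C2 joined by a double bond, C3 and C8 joined by a double bond, and the ester unit of C10 and O11, where C10 also carries a carbonyl oxygen. On the product side stand two molecules. One is carbon dioxide, made up of C10, O11 and the carbonyl oxygen. The other consists of two benzene rings joined by a single carbon-carbon bond. C9-C10 breaks and C6-O11 breaks, and no bond between atoms that were apart in the reactant is new on the product side. O11-C10 rises to a double bond. The atoms C1, C2, C6, C8, C3 and C9 make up the new benzene ring. In that ring, C9 carries the trifluoromethyl group, C2 carries the nitrophenyl group, and C1, with its hydrogen, stands between them. The two groups are meta to each other. One set of geometries, optimised at B3LYP-D3(BJ)/def2-SVP, serves both levels; all energies are electronic energies in the gas phase; each reaction energy is taken between the separate, relaxed molecules of the two sides. For this step the calculation gives a reaction energy of -48.5 kcal/mol at M06-2X/def2-TZVP and of -46.0 kcal/mol at ωB97M-V/def2-TZVP: a shift of +2.5 kcal/mol. Among the 367 steps counted for this class, the shift has its median at +2.7 kcal/mol; +2.4 kcal/mol to +3.2 kcal/mol holds eight of ten; this step is among those counted and lies inside that span. For a further step in this class, the estimate of the reaction energy at ωB97M-V/def2-TZVP is the value at M06-2X/def2-TZVP plus 2.7 kcal/mol, with a margin of 0.5 kcal/mol, that span's farthest reach from its median; what the margin covers is the shift's spread among the counted steps, not the error of either level. Applied to this step, the rule turns -48.5 kcal/mol into -45.8 kcal/mol (plus 2.7 kcal/mol); at ωB97M-V/def2-TZVP the calculation gives -46.0 kcal/mol, 0.2 kcal/mol away, inside the margin.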